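`C[C:3]1(C)[CH:4]=[C:8](c2ccco2)[CH:7]=[CH:1][S:6]1`

Two methyl groups sit on C3, right next to S6, and a furan ring sits on C8, in the reaction `C[C:3]1(C)[CH:4]=[C:8](c2ccco2)[CH:7]=[CH:1][S:6]1>>C[C:3](C)=[CH:4]/[C:8](c1ccco1)=[CH:7]\[CH:1]=[S:6]`. As drawn, from left to right, this step is a six-electron ring opening of a 2H-thiopyran, in which the bond from sulfur to the saturated ring carbon breaks, to an open-chain thiocarbonyl compound with a cis middle double bond.

How are these atoms arranged in the reactant? The ring holds six atoms, in the order S6, C3, C4, C8, C7, C1, and C1 closes back onto S6. Its two drawn double bonds are C4-C8 and C7-C1. C1, C4 and C7 each bear one hydrogen. The furan ring is attached to C8 through its carbon next to the furan oxygen.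

Which bond is lost? S6-C3 breaks, and the ring of six atoms opens to a chain.

What is new in the chain? S6-C1 rises to a double bond, which makes S6 the thiocarbonyl sulfur at one end. C3-C4 rises to a double bond, which places the two methyl groups on an alkene carbon at the other end. C8-C7 rises to a double bond, with the furan ring on C8. C4-C8 drops to a single bond, and C7-C1 drops to a single bond.

The geometries come from B3LYP-D3(BJ)/def2-SVP; the barriers, electronic energies in the gas phase, count from the reactant at its lowest located minimum. This step's barrier is 20.6 kcal/mol at B3LYP/def2-SVP and 20.7 kcal/mol at B3LYP-D3(BJ)/def2-SVP: it moves by +0.1 kcal/mol. The 290 steps of its class computed alike show +0.1 kcal/mol in the median for that change, eight of ten between -0.1 kcal/mol and +0.5 kcal/mol: this step lies inside that span. The class's median move, +0.1 kcal/mol, is slight, and the allowance is what counts; for a next step computed alike expect the barrier at B3LYP-D3(BJ)/def2-SVP within 0.4 kcal/mol of its barrier at B3LYP/def2-SVP plus the class's median: for eight of ten or more of the counted steps the allowance was enough. By themselves this step's two barriers differ by 0.1 kcal/mol; once the median is added the distance is 0.0 kcal/mol (the sum: 20.7 kcal/mol): within the allowance. This step is one of the 290 steps counted. This step's barrier is better taken from ωB97M-V/def2-TZVP, which on the same geometries gives 29.6 kcal/mol.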